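The question is how far along its path the saddle point of this step lies, and where that places the step among the others of its class.

The bicycle `COC[C:3]1=[CH:7][C@H:2]2O[C@@H:6]1[CH:1]=[CH:8]2` carries one substituent, a methoxymethyl group on C3: its methylene carbon is bonded to C3, and its oxygen carries a methyl group. Every other reacting carbon bears one hydrogen: C7, the partner of C3 in their double bond; C1 and C8 of the other double bond; and the bridgeheads C2 and C6. Each bridgehead also bears the bridging oxygen, so that oxygen sits next to C2 and C6 and is the one ring heteroatom as drawn. C6 is bonded to the substituted carbon C3, and C2 to the unsubstituted carbon C7.

The reaction as drawn is `COC[C:3]1=[CH:7][C@H:2]2O[C@@H:6]1[CH:1]=[CH:8]2>>COC[C:3]#[CH:7].o1[cH:2][cH:8][cH:1][cH:6]1`.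

The step drawn here, read from left to right, is a retro-Diels-Alder loss of an alkyne from a 7-oxanorbornadiene to a furan.

The carbons C2, C7, C3, C6, C1 and C8 form a six-membered ring, and the oxygen bridges C2 and C6 across it. Each two-carbon bridge, C7 with C3 and C8 with C1, closes a five-membered ring with the bridgeheads and that oxygen.

Two bonds break: C2-C7 and C6-C3. Each is a single bond from a bridgehead to a carbon of the C3-C7 double bond. No bond forms between atoms that are unbonded in the reactant. With both cut, the pair C3 and C7 leaves as a separate molecule, with the methoxymethyl group still on C3 and the hydrogen still on C7. C3-C7 rises to a triple bond, which makes this molecule a terminal alkyne.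

The remaining atoms, C2, C8, C1, C6 and the oxygen, stay as a five-membered ring, and this ring is the furan. The two carbon-oxygen bonds of the bridge stay in place and become ring bonds of the furan. In the alternating drawing of that ring, C2-C8 and C1-C6 each gain double-bond character, and C8-C1 drops to a single bond. The hydrogens on these four carbons stay where they are.

One molecule thus becomes two. The bonds to follow along the path are the two that break, C2-C7 and C6-C3, the one ending at the unsubstituted carbon and the other at the substituted carbon.

At B3LYP-D3(BJ)/def2-SVP in the gas phase: electronic energies, counted from the minimum at the reactant end of the path; a bond's progress is the share made of its change in Wiberg bond order between the path's two ends.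

The barrier comes to 34.7 kcal/mol, the reaction energy to +8.8 kcal/mol.

The saddle point has C2-C7 at 2.10 Å (bond order 0.42) and C6-C3 at 2.19 Å (bond order 0.37).

On the mean the two breaking bonds have come 59% of their way at the saddle point; the 90 steps of its class computed alike show a median of 60%, eight of ten between 59% and 62%: this step lies at the lower edge of that span, within a point of its end.

Cut in two at their median reaction energy, +11.2 kcal/mol, these steps stand so: the less uphill half has its saddle points at a median of 60%, the other half at 61%: within a point of each other: in this class the two halves do not part; this step is of the less uphill half.

Three classes, computed alike and ordered by their median reaction energies, each with that median and, behind it, the median of how far the bonds have come at its saddle points: a diimide reduction of an alkyne, 67 steps: -89.5 kcal/mol, 15%; a transfer of two hydrogens from formic acid to a carbonyl group, drawn as one step, 66 steps: -17.7 kcal/mol, 42%; this step's class, 90 steps: +11.2 kcal/mol, 60%.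

On a next step of this step's class allow for 2 points to either side of the class's median: eight of ten or more of its steps lie within that.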